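Notes to self, starting from the drawings. Partner A is `[CH-:7]=[N+:1]=[CH:9]C`, which bears N1, C7 and C9, and partner B is `C/[CH:3]=[CH:4]\O`, which bears C3 and C4. In partner B the two alkene carbons are differently dressed: C3 carries a methyl group, C4 carries the hydroxyl group. In partner A the three reacting atoms run C9, N1, C7, with the formal positive charge on N1 and the formal negative charge on C7. C9 has a methyl group, while C7 is a bare terminal carbon with one hydrogen. The whole step is `C/[CH:3]=[CH:4]\O.C[CH:9]=[N+:1]=[CH-:7]>>C[CH:9]1[N:1]=[CH:7][CH:3](C)[CH:4]1O`.

What has to happen? Two new bonds: C3-C7 forms and C4-C9 forms. That ties C9, N1, C7, C3 and C4 into a ring of five atoms, and the product is `C[CH:3]1[CH:7]=[N:1][CH:9](C)[CH:4]1O`. The alkene bond C4-C3 drops to a single bond and C9-N1 drops to a single bond. In the product the double bond is drawn between N1 and C7. The hydroxyl carbon ends up next to the methyl-bearing C9, and the methyl-bearing C3 ends up next to the unsubstituted C7.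

Questions I want answered. How close are the two pairs of carbons at the saddle point? Has one new bond come further than the other? Where between reactants and product does the saddle point lie? What does it cost to bend each partner into shape? How high is the climb?

Distances to begin with: the calculation finds that C3-C7 at the transition state, 2.35 Å, is shorter than C4-C9, 2.51 Å. For scale, the finished ring has C3-C7 at 1.52 Å at the product end of the path and C4-C9 at 1.56 Å.

A word on definitions: by bond order is meant the Wiberg bond order in the IAO basis, by charge the IAO charge, at B3LYP-D3(BJ)/def2-SVP. By that measure, the bond order of C3-C7 at the transition state, 0.27, and that of C4-C9, 0.24, are about the same. In terms of progress, C3-C7 and C4-C9 are about equally far along at the transition state. The calculation also gives a synchronicity of 0.96 at the transition state, and along the path the bonds change in one stage. The old multiple bonds show a bond order of 1.58 for C4-C3 at the transition state and a bond order of 1.40 for C9-N1. As for position, the transition state is early; on average the two forming bonds stand at 26% of their change in bond order at the transition state.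

Which partner hands over electrons? According to the calculation, partner A has given up 0.04 e of charge at the transition state.

Now energies, with the convention stated once: unless something else is named, an energy here is an electronic energy at ωB97M-V/def2-TZVP on geometries from B3LYP-D3(BJ)/def2-SVP in the gas phase, and a barrier is counted from the separated molecules. On the cost of bending, the calculation finds that the electronic distortion energy of partner B at B3LYP-D3(BJ)/def2-SVP in the gas phase, 6.1 kcal/mol, is smaller than that of partner A, 13.5 kcal/mol. Set against this cost is an electronic interaction energy of -11.4 kcal/mol between the two distorted partners at the transition state at B3LYP-D3(BJ)/def2-SVP in the gas phase. For the climb itself the calculation gives a barrier of 12.1 kcal/mol in electronic energy above the separated molecules at ωB97M-V/def2-TZVP//B3LYP-D3(BJ)/def2-SVP in the gas phase.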